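Let us put both molecules on the board and read what is drawn. The diene is `F/[CH:4]=[CH:9]/[CH:7]=[CH2:8]`. It carries a fluorine on C4, one end of the four-carbon chain, while the other end, C8, is a plain methylene end. The inner carbons C9 and C7 bear only hydrogen. The partner is `N#C/[CH:6]=[CH:3]/Cl`, an alkene with a cyano group on C6 and a chlorine on C3.

The product on the right is `N#C[C@@H:6]1[CH2:8][CH:7]=[CH:9][C@@H:4](F)[C@H:3]1Cl`. We read the connections off it. C8-C6 is a new bond, and C4-C3 is a new bond. The methylene end is joined to the carbon that bears the cyano group, and the carbon with the fluorine is joined to the carbon with the chlorine. Inside the old diene, C8-C7 drops to a single bond and C9-C4 drops to a single bond, while C7-C9 rises to a double bond. In the old alkene, C6-C3 drops to a single bond. The product is a cyclohexene with three substituted carbons in a row: C6, C3 and C4.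

At the saddle point the reacting atoms form a ring of six atoms, and the approach is exo. The saddle point and the minima on both sides were optimised at B3LYP-D3(BJ)/def2-SVP in the gas phase, and each of the other levels is a single point on those geometries.

What do we want to know? How high is the barrier at the geometry's own level? What does each of the other levels give for it? By how much does the number differ from one level to another?

Before any energy goes on the board, we fix our convention: barriers are counted from the separated molecules; unless something else is named they are given in electronic energy, in the gas phase, at B3LYP-D3(BJ)/def2-SVP.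

We take the levels name by name, and the calculation finds that on the geometries optimised at B3LYP-D3(BJ)/def2-SVP, the saddle point's and those of the minima on both sides, the barrier in electronic energy above the separated molecules in the gas phase comes to 14.3 kcal/mol at B3LYP-D3(BJ)/def2-SVP, 24.2 kcal/mol at B3LYP/def2-SVP, 17.7 kcal/mol at B3LYP-D3(BJ)/def2-TZVP, 19.2 kcal/mol at M06-2X/def2-TZVP, 12.6 kcal/mol at PBE0-D3(BJ)/def2-SVP and 19.9 kcal/mol at ωB97X-D/6-311+G(d,p).

The reaction energy gets its own corner of the board. For the geometry's own level we write a reaction energy in electronic energy between the separate, relaxed molecules of the two sides at B3LYP-D3(BJ)/def2-SVP in the gas phase that comes to -44.4 kcal/mol. Beside it we put a reaction energy in electronic energy between the separate, relaxed molecules of the two sides at B3LYP/def2-SVP//B3LYP-D3(BJ)/def2-SVP in the gas phase that comes to -35.3 kcal/mol. Then we find a reaction energy in electronic energy between the separate, relaxed molecules of the two sides at B3LYP-D3(BJ)/def2-TZVP//B3LYP-D3(BJ)/def2-SVP in the gas phase that comes to -37.4 kcal/mol. Next in our order stands a reaction energy in electronic energy between the separate, relaxed molecules of the two sides at M06-2X/def2-TZVP//B3LYP-D3(BJ)/def2-SVP in the gas phase that comes to -45.0 kcal/mol. After that we note a reaction energy in electronic energy between the separate, relaxed molecules of the two sides at PBE0-D3(BJ)/def2-SVP//B3LYP-D3(BJ)/def2-SVP in the gas phase that comes to -53.7 kcal/mol. The remaining entry is a reaction energy in electronic energy between the separate, relaxed molecules of the two sides at ωB97X-D/6-311+G(d,p)//B3LYP-D3(BJ)/def2-SVP in the gas phase that comes to -47.5 kcal/mol.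

Now the shifts of the barrier, in the same order of levels. In electronic energy in the gas phase, the change from B3LYP-D3(BJ)/def2-SVP to B3LYP/def2-SVP//B3LYP-D3(BJ)/def2-SVP raises the barrier, counted from the separated molecules, by 9.9 kcal/mol. In electronic energy in the gas phase, the change from B3LYP-D3(BJ)/def2-SVP to B3LYP-D3(BJ)/def2-TZVP//B3LYP-D3(BJ)/def2-SVP raises the barrier, counted from the separated molecules, by 3.4 kcal/mol. In electronic energy in the gas phase, the change from B3LYP-D3(BJ)/def2-SVP to M06-2X/def2-TZVP//B3LYP-D3(BJ)/def2-SVP raises the barrier, counted from the separated molecules, by 4.9 kcal/mol. In electronic energy in the gas phase, the change from B3LYP-D3(BJ)/def2-SVP to PBE0-D3(BJ)/def2-SVP//B3LYP-D3(BJ)/def2-SVP lowers the barrier, counted from the separated molecules, by 1.8 kcal/mol. In electronic energy in the gas phase, the change from B3LYP-D3(BJ)/def2-SVP to ωB97X-D/6-311+G(d,p)//B3LYP-D3(BJ)/def2-SVP raises the barrier, counted from the separated molecules, by 5.6 kcal/mol.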